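Let us start with what you can see on the page. Take `[CH:6]#[N+:9][S-:2]`: C6 carries one hydrogen and a triple bond to N9, N9 carries the formal plus charge, and S2 at the other end carries the formal minus charge. Now take `CO[CH:5]=[CH2:1]`. What sits on its double bond? C5 bears a hydrogen and the methoxy group, while C1 is a plain methylene end. You have a chain of three atoms with two open ends, C6 and S2, and an alkene whose two ends differ.

How can they meet? There are two ways. Each gives a five-membered ring with sulfur and nitrogen side by side. In one, the substituted carbon ends up bonded to carbon: `[CH:6]#[N+:9][S-:2].CO[CH:5]=[CH2:1]>>CO[C@@H:5]1[CH:6]=[N:9][S:2][CH2:1]1`. Here C6-C5 forms and S2-C1 forms, giving `CO[C@@H]1C=NSC1`. In the other, the substituted carbon ends up bonded to sulfur: `[CH:6]#[N+:9][S-:2].CO[CH:5]=[CH2:1]>>CO[C@H:5]1[S:2][N:9]=[CH:6][CH2:1]1`. Here C6-C1 forms and S2-C5 forms, giving `CO[C@@H:5]1[CH2:1][CH:6]=[N:9][S:2]1`. On both paths the alkene's C5-C1 drops to a single bond and the chain's C6-N9 drops from a triple to a double bond. What differs is which alkene carbon meets which end of the chain.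

Which pairing would you pick from the structures alone? The forecaster pictured S2 as a soft nucleophilic end and C6 as the electrophilic end. The forecaster reasoned that the methoxy group would polarise the double bond. It reasoned that C1 would then be the nucleophilic end and that C5 could stabilise positive charge through the lone pair on oxygen. The forecaster expected that C1 would pair with C6 and S2 with C5. It judged that the other pairing would be a mismatch of polarity at both ends. The forecaster expected that the path with the substituted carbon at sulfur would have the lower barrier and that the gap would be clear.

Now to the calculation. Barriers are counted from the separated molecules; unless something else is named they are given in electronic energy, in the gas phase, at ωB97M-V/def2-TZVP//B3LYP-D3(BJ)/def2-SVP. On the ordering of the two paths, the blind forecast that the substituted carbon at sulfur path would have the lower barrier holds: the barrier in electronic energy above the separated molecules at ωB97M-V/def2-TZVP//B3LYP-D3(BJ)/def2-SVP in the gas phase on the substituted carbon at sulfur path, 8.0 kcal/mol, is lower than that on the substituted carbon at carbon path, 13.3 kcal/mol. The blind forecast of 4.0 kcal/mol for the gap by which the substituted carbon at sulfur path would lie below the other, both barriers taken in electronic energy above the separated molecules at ωB97M-V/def2-TZVP//B3LYP-D3(BJ)/def2-SVP in the gas phase, came out 1.3 kcal/mol too small, which counts as a hit.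

Where does that leave the pair? The barrier in electronic energy above the separated molecules at ωB97M-V/def2-TZVP//B3LYP-D3(BJ)/def2-SVP in the gas phase of the substituted carbon at sulfur path lies 5.3 kcal/mol below that of the substituted carbon at carbon path, and the substituted carbon at sulfur path is favoured over the substituted carbon at carbon path, of the paths computed. For comparison, the barrier in electronic energy above the separated molecules at B3LYP-D3(BJ)/def2-SVP in the gas phase on the substituted carbon at carbon path, 8.5 kcal/mol, is higher than that on the substituted carbon at sulfur path, 2.6 kcal/mol. And what about the products? The reaction energy in electronic energy between the separate, relaxed molecules of the two sides at ωB97M-V/def2-TZVP//B3LYP-D3(BJ)/def2-SVP in the gas phase on the substituted carbon at sulfur path, -52.0 kcal/mol, is lower than that on the substituted carbon at carbon path, -48.0 kcal/mol.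

What do the two saddle points look like? The charges are IAO charges and the bond orders are of Wiberg's kind, in the IAO basis, at B3LYP-D3(BJ)/def2-SVP. In the calculation, one saddle point has C6-C5 at 2.15 Å and S2-C1 at 2.76 Å at the transition state of the substituted carbon at carbon path. The other has C6-C1 at 2.22 Å and S2-C5 at 3.16 Å at the transition state of the substituted carbon at sulfur path. The transition state is early in both paths.

Now go through the charges at those saddle points, atom by atom. The alkene carbons of one show C5 with a charge of 0.05 e at the transition state of the substituted carbon at carbon path and C1 with a charge of -0.35 e. Those of the other show C5 with a charge of 0.10 e at the transition state of the substituted carbon at sulfur path and C1 with a charge of -0.36 e. For the carbon of the chain, the charge on C6 at the transition state of the substituted carbon at carbon path, -0.06 e, and that at the transition state of the substituted carbon at sulfur path, -0.04 e, are about the same. At the sulfur end, the charge on S2 at the transition state of the substituted carbon at carbon path, 0.02 e, is more positive than that at the transition state of the substituted carbon at sulfur path, -0.09 e.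

Does the charge on S2 go along with the barrier here?

In this pair the lower barrier in electronic energy above the separated molecules at ωB97M-V/def2-TZVP//B3LYP-D3(BJ)/def2-SVP in the gas phase goes with the more negative charge on S2 at the transition state.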